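I start with what stays put. Both reactions use the same ring, `O=c1o[cH:5][cH:9][cH:1][cH:4]1`, and in both it takes up a vinyl partner across C4 and C5. C4 is the ring carbon beside the carbonyl, and C5 is the ring carbon beside the ring oxygen. The reaction as drawn for the first partner is `O=c1o[cH:5][cH:9][cH:1][cH:4]1.Cc1ccc([CH:6]=[CH2:8])cc1>>Cc1ccc([C@H:6]2[C@@H:4]3C(=O)O[C@@H:5]([CH:9]=[CH:1]3)[CH2:8]2)cc1`. Two bonds form in each case, C4-C6 and C5-C8, and C8 is a plain methylene end in both partners.

The one change sits on C6. The 4-methylphenyl member uses `Cc1ccc([CH:6]=[CH2:8])cc1`, and the acetoxy member uses `CC(=O)O[CH:6]=[CH2:8]`. C6 is a reacting atom, with the varied group attached directly to it, and C8 is its neighbour. What does that swap do to the barrier? And what does each transition state look like?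

Energies need a common footing: the setting, unless another is named: electronic energy, ωB97M-V/def2-TZVP//B3LYP-D3(BJ)/def2-SVP, the gas phase; a barrier is measured from the separated molecules. For this pair, going from the 4-methylphenyl member to the acetoxy member raises the barrier in electronic energy above the separated molecules at ωB97M-V/def2-TZVP//B3LYP-D3(BJ)/def2-SVP in the gas phase by 2.3 kcal/mol, from 18.0 kcal/mol to 20.3 kcal/mol.

Now to the transition states, one bond at a time, and by bond order is meant the Wiberg bond order in the IAO basis, at B3LYP-D3(BJ)/def2-SVP. The group stands on C6. The bond to ask about is therefore C4-C6. How far has it come in each member? The share of its change in bond order that C4-C6 has made at the transition state of the 4-methylphenyl member, 27%, is smaller than that at the transition state of the acetoxy member, 33%.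

Then comes C5-C8, at the methylene end, away from the group. Setting the pair side by side, the two members are about the same in the mean share of their change in bond order that the two forming bonds have made and the share of its change in bond order that C5-C8 has made, all at the transition state. Within the 4-methylphenyl member, at the transition state of the 4-methylphenyl member, C5-C8 is further along than C4-C6. How evenly do the two new bonds form in each member? The synchronicity at the transition state of the acetoxy member, 0.81, is larger than that at the transition state of the 4-methylphenyl member, 0.68.

Where does each step end? In the drawn products, C6-C8, C1-C4 and C5-C9 drop to single bonds and C1-C9 rises to a double bond, giving `Cc1ccc([C@@H]2C[C@@H]3C=C[C@H]2C(=O)O3)cc1` and `CC(=O)O[C@@H]1C[C@@H]2C=C[C@H]1C(=O)O2`. Comparing the two ends of each step, the reaction energy in electronic energy between the separate, relaxed molecules of the two sides at ωB97M-V/def2-TZVP//B3LYP-D3(BJ)/def2-SVP in the gas phase for the acetoxy member, -31.1 kcal/mol, is lower than that for the 4-methylphenyl member, -29.1 kcal/mol.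

A second pair of barriers closes the comparison: the barrier in electronic energy above the separated molecules at B3LYP-D3(BJ)/def2-SVP in the gas phase for the 4-methylphenyl member, 13.3 kcal/mol, is lower than that for the acetoxy member, 16.0 kcal/mol.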